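`Clc1ccc([CH:4]=[N+:7]=[N-:1])cc1.CS[CH:2]=[CH2:8]`

I start with the ring. Five atoms take part: N1, N7, C4, C8 and C2. Three of them come from one molecule and two from the other. The three-atom piece is the diazo unit of `Clc1ccc([CH:4]=[N+:7]=[N-:1])cc1`. There C4 carries the chlorophenyl ring and a hydrogen, N7 sits in the middle with a formal positive charge, and N1 is the terminal nitrogen with a formal negative charge. The two-atom piece is the vinyl group of `CS[CH:2]=[CH2:8]`. C2 bears the methylthio group. C8 is the methylene end.

Now the product, `CS[C@H:2]1[N:1]=[N:7][C@H:4](c2ccc(Cl)cc2)[CH2:8]1`. I trace the ring atom by atom. C2 is bonded to N1, N1 to N7, N7 to C4, C4 to C8, and C8 goes back to C2. That makes two new bonds. C4-C8 forms between the benzylic carbon and the methylene end. N1-C2 forms between the terminal nitrogen and the sulfur-bearing carbon. Inside the old fragments, C4-N7 drops to a single bond. C8-C2 drops to a single bond as well. No bond is marked as breaking. The formal charges on the two nitrogens are gone in the product as drawn.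

My questions are these. Where along the path does the transition state lie? How high is it? How far has each new bond come at the points I look at? Does the path hold a stop on the way?

I fix my terms. By bond order is meant the Wiberg bond order in the IAO basis, by charge the IAO charge. For the energies, unless something else is named, an energy here is an electronic energy at B3LYP-D3(BJ)/def2-SVP in the gas phase, and a barrier is counted from the complex of the two partners.

I begin near the reactant end and watch the two gaps that have to close, carbon to carbon and nitrogen to carbon. The calculation finds that at 23% of the stretch of the path in which the bonds change the electronic energy at B3LYP-D3(BJ)/def2-SVP in the gas phase is 16.1 kcal/mol above the complex of the two partners, with C4-C8 at 2.35 Å (bond order 0.19), N1-C2 at 2.44 Å (0.15).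

Next I want the top of the profile and its place on the path. Here the transition state comes at 38% of the stretch of the path in which the bonds change. On its character, judged by how far the bond changes have come, the transition state is early. The climb comes out as a barrier of 18.6 kcal/mol in electronic energy above the complex of the two partners at B3LYP-D3(BJ)/def2-SVP in the gas phase. A single-point energy on the same geometry yields a barrier of 20.5 kcal/mol in electronic energy above the complex of the two partners at ωB97M-V/def2-TZVP//B3LYP-D3(BJ)/def2-SVP in the gas phase.

Then the progress of each new bond. For the carbon-carbon contact, C4-C8 is half changed at 45% of the stretch of the path in which the bonds change. For the nitrogen-carbon contact, N1-C2 is half changed at 53% of that stretch.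

What about a stop on the way? In the calculation, the path runs in one stage.

One thing is left, the product end. I look at the same two distances in the closed ring, and at the energy there. Computed, at 99% of the stretch of the path in which the bonds change the electronic energy at B3LYP-D3(BJ)/def2-SVP in the gas phase is 17.1 kcal/mol below the complex of the two partners, with C4-C8 at 1.58 Å (bond order 0.96), N1-C2 at 1.64 Å (0.89).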